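`CC(C)C[CH:2]=[CH2:4].C[C:1](=[O:8])[O:10][OH:9]>>CC(C)C[C@H:2]1[CH2:4][O:9]1.C[C:1]([OH:8])=[O:10]`

`CC(C)C[CH:2]=[CH2:4].FC(F)(F)[C:1](=[O:8])[O:10][OH:9]>>CC(C)C[C@H:2]1[CH2:4][O:9]1.FC(F)(F)[C:1]([OH:8])=[O:10]`

Read from left to right, both reactions drawn here are of one class: each is an epoxidation of an alkene by a peracid (the Prilezhaev reaction).

Both reactions start from one alkene, whose C4-C2 double bond joins a methylene end, C4, to C2, the carbon that carries an isobutyl group. The oxidant in each is a peracid with one reacting chain: C1 bears the carbonyl oxygen O8 and is single-bonded to O10, and O10 is bonded to O9, which bears H9. In the methyl member and the trifluoromethyl member alike, O9 forms new bonds to C4 and to C2, and the H9-O8 bond forms, while the O9-H9 and O9-O10 bonds break. C4-C2 drops to a single bond, C1-O8 drops to a single bond, and O10-C1 rises to a double bond. The one group that is changed stands on C1: a methyl group in the methyl member, a trifluoromethyl group in the trifluoromethyl member. C1 gains and loses no neighbour, although its two bonds to oxygen change order, and the changed group is attached directly to it, with C1 and O10 lying between that group and O9. The epoxide ring of the alkene-derived product has three atoms. The other product is a carboxylic acid, acetic acid in the methyl member and trifluoroacetic acid in the trifluoromethyl member, with the former H9 on O8 and with O10 as its carbonyl oxygen.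

Both kinds of energy rest on the geometries computed at B3LYP-D3(BJ)/def2-SVP, and the harmonic frequencies are computed there too; a barrier means, for both members, the height above the separated molecules; the numbers compared are barriers at B3LYP-D3(BJ)/def2-SVP in the gas phase; at 1.0 kcal/mol or less a gap counts as too close to call; for the free energies every molecule counts as an ideal gas at 1 atm and 298.15 K; two freely moving molecules have become one body at the saddle point, which trades translation and rotation for vibration, and the free energy counts this trade where the electronic energy does not. The barriers in electronic energy are 13.1 kcal/mol for the methyl member and 5.2 kcal/mol for the trifluoromethyl member: the trifluoromethyl member has the lower one, by 7.9 kcal/mol. The methyl member's barrier stands at 23.0 kcal/mol and the trifluoromethyl member's at 16.7 kcal/mol in free energy; the trifluoromethyl member's is the lower by 6.3 kcal/mol. Between electronic energy and free energy the two barriers move by +9.9 kcal/mol (the methyl member) and +11.5 kcal/mol (the trifluoromethyl member); the gap between the two, counted as the trifluoromethyl member's barrier less the methyl member's, changes from -7.9 kcal/mol to -6.3 kcal/mol, by 1.6 kcal/mol. With 551 pairs of 404 reactions of this class counted, by size, the median move is 10.9 kcal/mol for a barrier and 0.3 kcal/mol for a gap, and eight gaps of ten move by 0.8 kcal/mol or less; the order that is called in electronic energy, in 390 pairs, stands in free energy in 361, is turned round in none and is too close to call in 29; this pair is among those counted. Where a further pair of the class comes in, the gap in electronic energy stands for the gap in free energy, give or take 0.8 kcal/mol in eight cases of ten; a barrier by itself moves by 10.9 kcal/mol in the median, at least twice as far as a gap (0.3 kcal/mol); how true the harmonic treatment is lies outside these numbers. The gap of this pair moves by 1.6 kcal/mol, which lies beyond the 0.8 kcal/mol of eight in ten; the trifluoromethyl member has the lower barrier in electronic energy and in free energy alike: the order holds.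

How often such an estimate holds was counted on some computed cases of the class; for further cases it may hold less often.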